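What does the barrier of this step come to in two kinds of calculation, and what do I allow for on a next step of its class?

Let us start from the reaction as drawn: `C/[N:2]=[N+:8](\C)[N-:9]C(=O)C(F)(F)F.CO[C:3](C)=[CH2:4]>>CO[C@@:3]1(C)[N:9](C(=O)C(F)(F)F)[N:8](C)[N:2](C)[CH2:4]1`. The step drawn here, read from left to right, is a 1,3-dipolar cycloaddition of an azimine to an alkene.

Look at what sits on the reacting atoms. In the azimine, the chain of three nitrogens runs N2, N8, N9. N2 carries a methyl group and is drawn with a double bond to N8. N8, the middle atom, carries a second methyl group and the formal positive charge. N9 carries the formal negative charge and a trifluoroacetyl group, whose carbonyl carbon is bonded directly to it. In the alkene, the double bond joins C3 and C4. C3 carries a methoxy group and a methyl group, and C4 is a methylene end with two hydrogens.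

Now take the changes one at a time. The two end atoms of the nitrogen chain bond to the two ends of the alkene: a new bond N2-C4 forms, and a new bond N9-C3 forms. The methylene end is thus joined to the methyl-bearing N2, and the carbon with the methoxy group to the nitrogen with the trifluoroacetyl group. N2-N8 drops to a single bond, and C4-C3 drops to a single bond. N8-N9 is drawn as a single bond on both sides. At the saddle point the reacting atoms form a ring of five atoms, and the shape is exo. Endo and exo go by the alkene's methyl group here, and not by its ether group.

The product has a new five-membered ring of three nitrogens and two carbons and carries no formal charges. C3 is now a stereocentre, drawn in one configuration.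

Counted from the separated molecules: electronic energies, gas phase, geometries from B3LYP-D3(BJ)/def2-SVP throughout. +7.5 kcal/mol: by so much this step's barrier moves from B3LYP-D3(BJ)/def2-SVP, 4.1 kcal/mol, to B3LYP-D3(BJ)/def2-TZVP, 11.6 kcal/mol. Over 154 steps of the class, computed alike, that change has a median of +6.4 kcal/mol; its middle eight tenths run from +4.5 kcal/mol to +7.8 kcal/mol: this step lies inside that span. Add the class's median to a barrier at B3LYP-D3(BJ)/def2-SVP: in eight of ten or more of these steps the sum lay within 1.9 kcal/mol of the barrier at B3LYP-D3(BJ)/def2-TZVP; on a next step of the class allow for as much. For this step too the sum came within the allowance: 10.5 kcal/mol, 1.1 kcal/mol from its barrier at B3LYP-D3(BJ)/def2-TZVP.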